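The groups at the reacting atoms can be read straight from the drawn reaction, `C1CC1[N+:8](=[CH2:6])[O-:4].C1COC(C[C:9]#[CH:3])O1>>C1COC(C[C:9]2=[CH:3][CH2:6][N:8](C3CC3)[O:4]2)O1`. In the left partner, N8 carries a formal positive charge and a cyclopropyl group. It is double-bonded to C6, a methylene end, and single-bonded to O4, which has a formal negative charge. In the second partner, C3 is the terminal alkyne carbon and carries one hydrogen, while C9 carries a methylene group. That methylene group leads to a five-membered ring holding two oxygen atoms. Two bonds form, C6-C3 and O4-C9. C6-N8 drops to a single bond, and C3-C9, drawn triple on the left, is drawn double on the right. The product holds a new five-membered ring with nitrogen and oxygen side by side.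

The step drawn here, read from left to right, is a 1,3-dipolar cycloaddition of a nitrone to an alkyne.

How high is the barrier of this step? Which number deserves that name, and what happens to it when the kind of energy or the starting point of the count changes?

The level is ωB97M-V/def2-TZVP//B3LYP-D3(BJ)/def2-SVP in the gas phase, the energies are given in electronic energy and a barrier is counted from the separated molecules, unless something else is named. For this saddle point, the calculation finds a barrier of 12.2 kcal/mol at ωB97M-V/def2-TZVP//B3LYP-D3(BJ)/def2-SVP in the gas phase, in electronic energy, above the separated molecules.

Bare electronic energy is the start of a series. Zero-point energy is the vibrational energy that a molecule keeps even in its lowest quantum state. With this term included, the step has a barrier of 13.4 kcal/mol at ωB97M-V/def2-TZVP//B3LYP-D3(BJ)/def2-SVP in the gas phase, in electronic energy with zero-point energy, above the separated molecules. The next kind of energy brings a barrier of 13.0 kcal/mol at ωB97M-V/def2-TZVP//B3LYP-D3(BJ)/def2-SVP in the gas phase, in enthalpy, above the separated molecules. Moving on to free energy, the computed step has a barrier of 25.9 kcal/mol at ωB97M-V/def2-TZVP//B3LYP-D3(BJ)/def2-SVP in the gas phase, in free energy (harmonic, 1 atm), above the separated molecules. The treatment of the low modes then enters with a barrier of 26.9 kcal/mol at ωB97M-V/def2-TZVP//B3LYP-D3(BJ)/def2-SVP in the gas phase, in free energy (low modes after Grimme, 1 atm), above the separated molecules. The standard state is the remaining choice. Its two further values are a barrier of 24.1 kcal/mol at ωB97M-V/def2-TZVP//B3LYP-D3(BJ)/def2-SVP in the gas phase, in free energy (harmonic, 1 M), above the separated molecules and a barrier of 25.0 kcal/mol at ωB97M-V/def2-TZVP//B3LYP-D3(BJ)/def2-SVP in the gas phase, in free energy (low modes after Grimme, 1 M), above the separated molecules.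

From where is the climb counted? A second starting point gives a barrier of 19.5 kcal/mol at ωB97M-V/def2-TZVP//B3LYP-D3(BJ)/def2-SVP in the gas phase, in electronic energy, above the complex of the two partners. The same zero appears with a barrier of 21.8 kcal/mol at ωB97M-V/def2-TZVP//B3LYP-D3(BJ)/def2-SVP in the gas phase, in free energy (harmonic, 1 atm), above the complex of the two partners. How far apart do the two zeros lie? Counted from the complex of the two partners the barrier in electronic energy at B3LYP-D3(BJ)/def2-SVP in the gas phase is 9.7 kcal/mol higher than counted from the separated molecules. Keep basis-set superposition in mind: with a double-zeta basis, partners that sit close use each other's basis functions, so the complex and the saddle point both come out a few kcal/mol too low relative to the separated molecules.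

Where does the step lead? The path has a -40.7 kcal/mol reaction energy at B3LYP-D3(BJ)/def2-SVP in the gas phase, in electronic energy, between the minima at the two ends of the path. The step shows a -43.3 kcal/mol reaction energy at ωB97M-V/def2-TZVP//B3LYP-D3(BJ)/def2-SVP in the gas phase, in electronic energy, between the minima at the two ends of the path.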